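`COC(=O)O[CH:5]=[CH2:1].N#Cc1cccc([C:4](=[O:6])[O:3][OH:2])c1`

Bonds to make and break: C1-O2, C5-O2 and H2-O6 form, O2-H2 and O2-O3 break, all in `COC(=O)O[CH:5]=[CH2:1].N#Cc1cccc([C:4](=[O:6])[O:3][OH:2])c1>>COC(=O)O[C@H:5]1[CH2:1][O:2]1.N#Cc1cccc([C:4]([OH:6])=[O:3])c1`. As drawn, from left to right, this step is an epoxidation of an alkene by a peracid (the Prilezhaev reaction).

Reading the partners. The alkene `[CH2:1]=[CH:5]OC(=O)OC` has C1 as its methylene end, and C5 carries the oxygen of the methyl carbonate group. The peracid `N#Cc1cccc([C:4](=[O:6])[O:3][OH:2])c1` has a cyano group on its ring. On the peroxy side, O2 carries H2 and is bonded to O3, O3 sits on C4, and C4 also bears O6 as its carbonyl oxygen. So O2 leaves O3 and ends up bonded to both C1 and C5, while H2 goes over from O2 to O6. On the acid side, O3-C4 rises to a double bond and C4-O6 drops to a single bond. C1-C5 drops to a single bond as well. The first product, `COC(=O)O[C@H]1CO1`, holds a three-membered ring with one oxygen in it. The second product, `N#Cc1cccc(C(=O)O)c1`, is the carboxylic acid, with the cyano group still on the ring.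

Conventions for these notes: charges are IAO charges and bond orders are Wiberg bond orders in the IAO basis. Also, barriers are counted from the complex of the two partners; unless something else is named they are given in electronic energy, in the gas phase, at B3LYP-D3(BJ)/def2-SVP.

Where does the transition state lie? The transition state comes at 32% of the stretch of the path in which the bonds change. O2 is the atom to watch there: at 32% of the stretch of the path in which the bonds change the electronic energy at B3LYP-D3(BJ)/def2-SVP in the gas phase is 20.8 kcal/mol above the complex of the two partners, with C1-O2 at 2.05 Å (bond order 0.35), C5-O2 at 2.14 Å (0.24), H2-O6 at 1.69 Å (0.13), O2-H2 at 1.00 Å (0.73), O2-O3 at 1.84 Å (0.50). This saddle point stands at a barrier of 20.8 kcal/mol in electronic energy above the complex of the two partners at B3LYP-D3(BJ)/def2-SVP in the gas phase. Beside it goes a barrier of 29.8 kcal/mol in electronic energy above the complex of the two partners at ωB97M-V/def2-TZVP//B3LYP-D3(BJ)/def2-SVP in the gas phase.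

How far have the forming and breaking bonds come by this point? The several forming and breaking bonds have made 25% of their change in bond order at the transition state, on average: by that measure (under 40% early, over 60% late) it is early; where it lies on the way, in per cent of the stretch, is another measure. The path has a single stage.

Of the two bonds that O2 has to lose, which changes first, or do they change together? Along the path O2-O3 changes before O2-H2. And how does O2-O3 stand against C5-O2 and H2-O6? Along the path O2-O3 changes before C5-O2, and along the path O2-O3 changes before H2-O6. Do the two bonds at H2 change one after the other, or together? Along the path O2-H2 and H2-O6 change together.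

Now for H2, between O2 and O6: at 73% of the stretch of the path in which the bonds change the electronic energy at B3LYP-D3(BJ)/def2-SVP in the gas phase is 1.2 kcal/mol above the complex of the two partners, with C1-O2 at 1.57 Å (bond order 0.82), C5-O2 at 1.80 Å (0.58), H2-O6 at 1.55 Å (0.26), O2-H2 at 1.10 Å (0.58), O2-O3 at 2.23 Å (0.07). At 73% of that stretch the path is not yet at its end: the energy there lies 54.4 kcal/mol above the minimum at the product end of the path. For the whole step the calculation gives a reaction energy in electronic energy between the minima at the two ends of the path at B3LYP-D3(BJ)/def2-SVP in the gas phase that comes to -53.2 kcal/mol.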